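Two bonds have to be broken in `COC(=O)[C@H]1[C@H](N(C)C)[C@H:8]2[CH:4]=[N:2][C@@H:6]1[N:9]=[N:5]2>>COC(=O)[C@H]1[C@H](N(C)C)[CH:8]=[CH:4][N:2]=[CH:6]1.[N:5]#[N:9]`: C8-N5 and C6-N9, and no pair of atoms that stands apart in the reactant has to be joined. The step drawn here, read from left to right, is a retro-Diels-Alder loss of dinitrogen from the bicyclic adduct of an azine and an alkene. The reactant `COC(=O)[C@@H]1[C@@H:6]2[N:2]=[CH:4][C@@H:8]([N:5]=[N:9]2)[C@H]1N(C)C` is a bicycle with C8 and C6 as its bridgeheads, each bearing one hydrogen. Three bridges of two atoms each connect these bridgeheads: C4 and N2, joined by a double bond; N5 and N9, also joined by a double bond; and two saturated ring carbons. Of these two carbons, the one bonded to C8 bears a dimethylamino group and the one bonded to C6 bears a methyl ester group, and each also carries one hydrogen. C8 is thereby bonded to C4, N5 and the amine-bearing carbon, while C6 is bonded to N2, N9 and the ester-bearing carbon. Every ring of the bicycle is six-membered. C4 bears one hydrogen and N2 bears none. On the right of the arrow stand two molecules. One is dinitrogen, `[N:5]#[N:9]`, in which N5-N9 rises to a triple bond. The other, `COC(=O)[C@@H]1[CH:6]=[N:2][CH:4]=[CH:8][C@H]1N(C)C`, has a single six-membered ring, in which C8-C4 rises to a double bond, C6-N2 rises to a double bond and N2-C4 drops to a single bond. N2 now links C4 and C6 as the sole nitrogen of that ring. On geometries from B3LYP-D3(BJ)/def2-SVP throughout: electronic energies in the gas phase, with barriers from the reactant at its lowest located minimum. This step's barrier reads 8.1 kcal/mol at B3LYP/def2-SVP and 8.8 kcal/mol at B3LYP-D3(BJ)/def2-SVP, a move by +0.7 kcal/mol. Among the 376 steps of its class computed alike the median move is +0.3 kcal/mol; between +0.1 kcal/mol and +0.6 kcal/mol lie eight of ten: this step lies over the upper end of that span. The class's median move is small, +0.3 kcal/mol, so it is the allowance that counts; for a next step computed alike expect the barrier at B3LYP-D3(BJ)/def2-SVP within 0.3 kcal/mol of its barrier at B3LYP/def2-SVP plus the class's median: it held in eight of ten or more of these steps. Taken as it is, this step's barrier at B3LYP/def2-SVP misses the one at B3LYP-D3(BJ)/def2-SVP by 0.7 kcal/mol; the class's median added gives a sum of 8.4 kcal/mol, 0.4 kcal/mol away: outside the allowance. The 376 steps counted include this step.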